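A student asks: when this alkyne meets this sulfur compound, which carbon of the triple bond ends up holding the sulfur, and how high is the barrier on each route?

Let us begin with the fork. Both paths set out from the same two molecules, `O=[N+]([O-])c1ccc(C[C:7]#[CH:6])cc1` and `C[S:9][OH:2]`. The alkyne has its triple bond between C6 and C7. C6 stands at the end of the chain and carries one hydrogen, while C7 carries the methylene group that links it to the nitrophenyl ring. The sulfur compound has a methyl group on S9, S9 is bonded to O2, and O2 holds H2.

On either path O2-H2 breaks. In the same step, H2 goes to one carbon of the triple bond and S9 attaches to the other, keeping its methyl group and O2. The ring and its nitro group are drawn alike on both sides, and nothing in them changes.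

The paths differ in which carbon receives which atom. One path, drawn `O=[N+]([O-])c1ccc(C[C:7]#[CH:6])cc1.C[S:9][OH:2]>>C[S@:9]([C:7](Cc1ccc([N+](=O)[O-])cc1)=[CH2:6])=[O:2]`, forms C7-S9 and C6-H2, with sulfur on the carbon that bears the side chain and a methylene end at C6. The other, drawn `O=[N+]([O-])c1ccc(C[C:7]#[CH:6])cc1.C[S:9][OH:2]>>C[S@@:9](/[CH:6]=[CH:7]/Cc1ccc([N+](=O)[O-])cc1)=[O:2]`, forms C6-S9 and C7-H2, with sulfur on the end carbon of the chain. Both products are drawn with a double bond between C6 and C7 and with O2-S9 raised from a single to a double bond, and they hold the same atoms in different places.

Two questions stand open, and the first one needs a definition: bond orders are Wiberg bond orders in the IAO basis, at B3LYP-D3(BJ)/def2-SVP. How far have the changing bonds come at each transition state? And how high is each barrier?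

Take the path that puts sulfur on C7. Of its two new bonds, C6-H2 has made 38% of its change in bond order at the transition state of the sulfur at more substituted carbon path, and C7-S9 has made 46% of its change in bond order. And the hydrogen in transit between oxygen and carbon? O2-H2 and C6-H2 are about equally far along at the transition state of the sulfur at more substituted carbon path.

Now the path that puts sulfur on C6, under the same measure. Here C7-H2 has made 36% of its change in bond order at the transition state of the sulfur at less substituted carbon path, and C6-S9 has made 47% of its change in bond order. Once again we ask about the hydrogen in transit. O2-H2 and C7-H2 are about equally far along at the transition state of the sulfur at less substituted carbon path.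

Next come the barriers. Unless something else is named, an energy here is an electronic energy at ωB97M-V/def2-TZVP on geometries from B3LYP-D3(BJ)/def2-SVP in the gas phase and a barrier is counted from the separated molecules. Setting the two transition states side by side in the calculation, from the sulfur at more substituted carbon path to the sulfur at less substituted carbon path the barrier in electronic energy above the separated molecules at ωB97M-V/def2-TZVP//B3LYP-D3(BJ)/def2-SVP in the gas phase goes up by 4.5 kcal/mol, from 11.3 kcal/mol to 15.8 kcal/mol. For the student's question about the fork, the sulfur at more substituted carbon path is favoured over the sulfur at less substituted carbon path, of the paths computed.

What do the two transition states look like when the bond changes are taken as a set? The two paths are about the same in the mean share of their change in bond order that the three forming and breaking bonds have made, the share of its change in bond order that O2-H2 has made and the synchronicity, all at the transition state.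

The other end of each path is its product. The reaction energy in electronic energy between the separate, relaxed molecules of the two sides at ωB97M-V/def2-TZVP//B3LYP-D3(BJ)/def2-SVP in the gas phase on the sulfur at more substituted carbon path, -31.7 kcal/mol, and that on the sulfur at less substituted carbon path, -31.6 kcal/mol, are about the same.

The calculation that produced the geometries has barriers of its own: the barrier in electronic energy above the separated molecules at B3LYP-D3(BJ)/def2-SVP in the gas phase on the sulfur at less substituted carbon path, 9.1 kcal/mol, is higher than that on the sulfur at more substituted carbon path, 5.1 kcal/mol.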